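The forecaster could see the structures, the bonds that change, the level and the medium. It could see no number of the calculation. I start from the same drawing and commit to each step as I go.

`n1(C)cc(-c2c[nH]c3c2cc(c[n:3]3)F)nc(c1=O)NC[C@H]1OCCC1.C[CH2:5][Br:2]>>c1c2c([n+:3](cc1F)[CH2:5]C)[nH]cc2-c1cn(C)c(c(NC[C@@H]2CCCO2)n1)=O.[Br-:2]`

In kind, the step is an SN2 attack on an alkyl halide by a pyridine-type nitrogen.

I read the labels. N3 is a ring nitrogen of the fused bicycle, and it bears no hydrogen. C5 is the methylene carbon of the bromoethane, and it carries Br2. N3-C5 forms. C5-Br2 breaks. In the product N3 carries the ethyl group and a formal positive charge. Br2 stands apart as bromide.

Now the forecaster's reasoning. The forecaster reasoned that two neutral molecules would give a cation and a bromide anion. It expected support for the developing charge only from the separating pair and the large substrate. The forecaster judged the transition state to be late. The forecaster thought N3 a fairly good nucleophile for a nitrogen of its type. It expected the neighbouring pyrrole nitrogen to donate into the ring. The substituent on the ring should add a little more push. The fluorine should withdraw some density and offset part of that gain. The forecaster expected the methyl group on C5 to raise the barrier. It assumed that any attractive contact between the approaching molecules would lower the value slightly. The forecaster concluded with one value for the barrier. The forecaster reasoned that a late transition state would stretch C5-Br2 beyond its normal length. It expected N3-C5 to be fairly advanced toward its length in the product.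

That is the forecast. I turn to the calculation.

OrbMol v2 (a neural network potential) supplied both geometries and energies. Barriers count from the separate molecules, as gas-phase electronic energy, unless noted.

Height comes next. The calculation arrives at a barrier that comes to 31.1 kcal/mol. The blind forecast of 24.0 kcal/mol for the barrier lay 7.1 kcal/mol too low. The path started from a single starting conformer.

I commit to that value and go on to the bonds. Wiberg bond orders and charges stem from GFN2-xTB. The computed structure has N3-C5 with a bond order of 0.36 at the transition state, beside C5-Br2 with a bond order of 0.53. Then the angle at the central carbon: I find N3-C5-Br2 at 165° at the saddle.

Now C5-Br2. In the calculation I see C5-Br2 at 1.95 Å at the start of the path and C5-Br2 at 2.52 Å at the transition state. The forecast of 2.48 Å for C5-Br2 proved 0.04 Å too short.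

One bond remains, the one between N3 and C5. The optimised structures have N3-C5 of length 1.48 Å in the path's last minimum and N3-C5 at 1.94 Å in the transition structure. The guess of 2.02 Å for N3-C5 lay 0.08 Å too long. The potential imitates ωB97M-V with def2-TZVPD.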